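A: The forecaster's first thought on seeing `N/[CH:2]=[CH:7]\C[C@@H:1](N)[CH:4]=O` and `N[C@H:2]([CH:4]=O)[C@H:7]1C[C@H:1]1N` was of a formyl group on the move. It pictured the formyl carbon C4 leaving C1 and settling on C2 in the same step in which the small ring is made.

B: Let me read the drawing before we go on. The reaction is `N/[CH:2]=[CH:7]\C[C@@H:1](N)[CH:4]=O>>N[C@H:2]([CH:4]=O)[C@H:7]1C[C@H:1]1N`. C1 carries an amino group and the formyl carbon C4. C2 carries the other amino group and is drawn with a double bond to C7. A methylene group links C7 to C1.

A: Yes. C1-C7 forms, and with the methylene group that gives a ring of three carbons in the product. C4-C2 forms and C1-C4 breaks. C2-C7 drops to a single bond.

B: What did the forecaster make of the cost?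

A: The forecaster reasoned that the migrating carbon would have to be partly bonded to C1 and to C2 at once. It thought the overlap in such an almost square array of carbons would be poor. It also expected the amino groups and the carbonyl group to give some relief. The forecaster pictured the nitrogen on C2 pushing density toward C7, and it thought the nitrogen on C1 could steady that carbon as the formyl group leaves. Even with that help the climb was expected to be costly.

B: And the geometry at the top?

A: The forecaster argued that breaking and forming would be coupled, and it judged that neither new bond should have an edge over the other. From that it inferred a transition state midway between the two ends. Both partial bonds were expected to be long. Of the two, C1-C7 was expected to be the more advanced, and C4-C2 was guessed to be somewhat longer.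

B: Then let us go through the optimised saddle point. What ring do the reacting atoms make?

A: A ring of four atoms, made of C1, C4, C2 and C7. The ring-closing contact comes out as C1-C7 measuring 2.08 Å at the transition state. For this distance, the forecast of 2.10 Å for C1-C7 was 0.02 Å too long, which counts as a hit.

B: And the bond that receives the formyl carbon?

A: The same structure has C4-C2 measuring 1.80 Å. The forecast of 2.20 Å for C4-C2 was 0.40 Å too long.

B: How do the two new contacts compare, and where is the bond that is given up?

A: Side by side, C4-C2 at the transition state, 1.80 Å, is shorter than C1-C7, 2.08 Å. The departing bond appears as C1-C4 measuring 2.12 Å at the transition state, against C1-C4 measuring 1.52 Å at the reactant end of the path.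

B: Lengths are one measure. How far have the bonds come electronically?

A: A convention before that: bond orders are Wiberg bond orders in the IAO basis and charges are IAO charges, at B3LYP-D3(BJ)/def2-SVP. In those terms C1-C7 stands at 24% of its change in bond order at the transition state, while C4-C2 stands at 57% of its change in bond order. So C4-C2 leads, against both the guess that neither new bond would have an edge and the guess that C1-C7 would be the more advanced. For the bond to the old site, C1-C4 stands at 56% of its change in bond order.

B: And what moves in the imaginary mode?

A: The saddle point has a single imaginary frequency of 769i cm-1. Within that motion, of the stretching of the three forming and breaking bonds in the imaginary mode, C4-C2 makes up 50%, and of the stretching of the three forming and breaking bonds in the imaginary mode, C1-C7 makes up 8%.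

B: Where on the path does the saddle point stand, then?

A: The averaged figure comes next: on average the three forming and breaking bonds stand at 46% of their change in bond order at the transition state. On the question of position, the blind forecast that the transition state would be central holds: the transition state is central.

B: Is there any stop on the way?

A: According to the computed path, the path runs in one stage.

B: Now the energies. On what footing are they given?

A: For everything that comes now, the level is ωB97M-V/def2-TZVP//B3LYP-D3(BJ)/def2-SVP in the gas phase and the energies are given in electronic energy, unless something else is named; a barrier is counted from the minimum at the reactant end of the path. Between the two ends the calculation finds a reaction energy of 7.1 kcal/mol in electronic energy between the minima at the two ends of the path at ωB97M-V/def2-TZVP//B3LYP-D3(BJ)/def2-SVP in the gas phase.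

B: And the height of the climb itself?

A: The saddle point lies at a 75.3 kcal/mol barrier in electronic energy above the minimum at the reactant end of the path at ωB97M-V/def2-TZVP//B3LYP-D3(BJ)/def2-SVP in the gas phase. As to that height, the blind forecast of 48.0 kcal/mol for the barrier in electronic energy above the minimum at the reactant end of the path at ωB97M-V/def2-TZVP//B3LYP-D3(BJ)/def2-SVP in the gas phase was 27.3 kcal/mol too low.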